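Which bonds change in the step `OCC1([CH2:1][OH:4])CO1>>[H][H].OC[C@]1([CH:1]=[O:4])CO1`, what separates its barrier in one kind of calculation from its barrier in another, and what allowance does a next step of its class need? The reactant `OCC1([CH2:1][OH:4])CO1` is a three-membered ring of two carbons and one oxygen, and one ring carbon bears two hydroxymethyl groups; C1 is the methylene carbon of one of these groups and O4 is its hydroxyl oxygen. The bonds that change in this step: a hydrogen-hydrogen bond forms, a carbon-hydrogen bond breaks, a hydrogen-oxygen bond breaks and a carbon-oxygen single bond becomes a double bond; the members of its class, steps that start from one molecule, drawn from two public data sets and recomputed here, share this pattern. In the steps of one class the same bonds change and the same ones share an atom; the members have at most 9 non-hydrogen atoms. Both departing hydrogens come from that one hydroxymethyl group: H1 from C1, which also holds a second hydrogen, and H4 from O4. The C1-H1 bond breaks, the O4-H4 bond breaks, the H1-H4 bond forms, and C1-O4 rises to a double bond. At the saddle point C1, H1, H4 and O4 form a ring of four atoms. The new feature of `[O:4]=[CH:1][C@@]1(CO)CO1` is an aldehyde group on the ring carbon, with C1 as its carbonyl carbon bearing one hydrogen and O4 as its carbonyl oxygen; that ring carbon now bears two different carbon groups and is drawn as a stereocentre of one configuration. The other product, `[H][H]`, is dihydrogen made of H1 and H4. On geometries from B3LYP-D3(BJ)/def2-SVP throughout: electronic energies in the gas phase, with barriers from the minimum at the reactant end of the path. +1.7 kcal/mol: by so much this step's barrier moves from B3LYP-D3(BJ)/def2-SVP, 92.9 kcal/mol, to ωB97M-V/def2-TZVP, 94.6 kcal/mol. Eight of ten of the 106 steps of its class computed alike show a move between +1.9 kcal/mol and +5.4 kcal/mol, with a median of +2.6 kcal/mol: this step lies under the lower end of that span. A median move of +2.6 kcal/mol against an allowance of 2.8 kcal/mol: on a next step of this class computed alike the median settles little; the barrier at B3LYP-D3(BJ)/def2-SVP with the median added came within that allowance of the barrier at ωB97M-V/def2-TZVP in eight of ten or more of these steps. Left as it stands, this step's 92.9 kcal/mol at B3LYP-D3(BJ)/def2-SVP lies 1.7 kcal/mol from its barrier at ωB97M-V/def2-TZVP; with the median added the sum reads 95.5 kcal/mol and misses by 0.9 kcal/mol: within the allowance; the allowance is the longer of the span's two sides from the median, so a step beyond the end nearer the median can still lie within the allowance. The 106 steps counted include this step.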